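Take the step as drawn: `[CoH:6]<-1(<-[C-]#[O+])(<-[C-:2]#[O+])(<-[CH2:1]=[CH:3]1c1ccc(cn1)C#Cc1nc(sc1)C)<-[P:4](C)(C)C>>[Co:6](<-[P:4](C)(C)C)(<-[C-]#[O+])([CH2:1][CH2:3]c1ccc(cn1)C#Cc1csc(n1)C)<-[C-:2]#[O+]`. C3-H6 forms, and Co6-H6 and Co6-C3 pass into an agostic contact. What happens here is a hydride shift from cobalt to the inner carbon of a bound alkene. What sits on the metal? At the start Co6 bears trimethylphosphine and two carbon monoxide ligands, along with H6 and the side-on alkene C1-C3. C3 carries a pyridine ring, and an alkyne links that ring to a methylthiazole. On Co6, P4 starts beside H6, and at the end it still stands beside H6. The source of coordinates and energies is OrbMol v2, which is a neural network potential; OrbMol v2 was fitted to ωB97M-V/def2-TZVPD, and a small network taught at this level on like steps corrected energies and geometries alike. All three points were treated with paired spins, as a singlet.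

The forecaster was given the drawing, the kind of step, the method and a note on the starting form, and no number. The forecaster began from a metal with a full electron count and reasoned that insertion, by giving up the hold at C3, left an electron-short alkyl, making the step uphill overall. It expected the new C3-H6 bond and the metal-alkyl bond at C1 to repay only part of the lost Co6-H6 bond and alkene hold, while the pyridine ring's lost conjugation with the double bond counted against the step and a weak contact between the metal and a nearby hydrogen on carbon gave some energy back. For the barrier, it reasoned that the alkene had to turn into line with the Co6-H6 bond, and that this rotation was not free, as back-donation into the electron-poor vinylpyridine held the unturned start while the carbonyls competed for the same density. It judged the migration of H6 itself easy, as the spherical orbital of hydrogen bonds in several directions at once. It weighed the electron-donating phosphine beside H6, which made the hydride a little more mobile but added crowding near substituted C3, and it judged delivery to this substituted carbon a little harder than delivery to a terminal one. It expected a compact saddle point with H6 still near the metal, the transfer well advanced, C3-H6 still long and Co6-H6 stretched only modestly.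

How did the barrier come out? Barriers are counted from the starting minimum, as gas-phase electronic energy. The step takes a climb of 12.2 kcal/mol to the saddle point. The path started from a single starting conformer. The guess of 12.0 kcal/mol for the barrier ended up 0.2 kcal/mol too low. How far uphill does the step end? Counted from the start, the final form is 6.7 kcal/mol higher. The guess of 5.0 kcal/mol for the end minus the start proved 1.7 kcal/mol too low. Electronic energies include no zero-point energy, and a hydrogen moves in this step.

Where is the hydrogen at the transition state? C3-H6 goes from 1.57 Å in the transition structure to 1.17 Å after the step. The guess for C3-H6 at the saddle point, 1.65 Å, lay 0.08 Å too long. And its hold on the metal? Co6-H6 runs from 1.47 Å before the step to 1.50 Å in the transition state and to 1.73 Å after the step. The guess of 1.54 Å for Co6-H6 at the transition state turned out 0.04 Å too long. Does the metal let go of C3? Before the step Co6-C3 is 2.05 Å, at the saddle point 2.08 Å, after the step 2.20 Å. What shape does the saddle point take? The angle Co6-H6-C3 measures 85° at the transition state, and at the transition state the angle C1-Co6-H6 comes to 84°. What about the turn of the alkene? The alkene starts turned across the bond from Co6 to H6 and has not fully lined up at the saddle point. And the old alkene bond? Before the step C3-C1 is 1.40 Å, at the transition state 1.42 Å, after the step 1.51 Å. What of the new alkyl bond? Co6-C1 is 2.01 Å in the transition state and 1.94 Å after the step. And the carbonyl at C2? Co6-C2 is 1.82 Å before the step, 1.77 Å in the transition structure and 1.77 Å after the step. What does the end form look like? At the end H6 and C3 are held by Co6 in an agostic contact that is not drawn. Forms with the ligands rearranged were not computed. No other reactive group of the molecule was tested. Which carbon ends on cobalt was set by the drawing and not found by the calculation.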